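What can be read off the drawings before any number is asked for? The cyano member pairs `N#C[C:7]1=[CH:3][CH:8]=[CH:1]C1` with `[CH2:2]=[CH:5]C#N`, and the chloro member pairs `Cl[C:7]1=[CH:3][CH:8]=[CH:1]C1` with the same nitrile-bearing alkene. The varied group stands on C7, an end of the diene that receives a new bond. C7 joins C5, the alkene carbon that carries its own cyano group, and C1 joins C2, the methylene end. Two bonds form, and the reacting atoms make a ring of six atoms at an exo transition state. In the cyano member the whole change is `N#C[C:7]1=[CH:3][CH:8]=[CH:1]C1.N#C[CH:5]=[CH2:2]>>N#C[C@:7]12C[C@H:1]([CH:8]=[CH:3]1)[CH2:2][C@H:5]2C#N`.

What would one expect from that alone? The forecaster reasoned that the alkene wants a diene with electron density to give. It thought that chlorine, though it pulls through the bond framework, would hand lone-pair density back to the diene and would support the pairing of the two substituted carbons. The forecaster argued that a cyano group on the diene end would drain the diene, and it reasoned that this group would bias the diene against that pairing. It also expected two electron-poor carbons to repel each other as they join. The forecaster judged the spatial demands of the two groups to be nearly equal, so it expected the chloro member to have the lower barrier, with a definite gap.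

An energy needs its convention: unless something else is named, an energy here is an electronic energy at ωB97M-V/def2-TZVP on geometries from B3LYP-D3(BJ)/def2-SVP in the gas phase, and a barrier is counted from the separated molecules. On the ranking, the blind forecast that the chloro member would have the lower barrier holds: the barrier in electronic energy above the separated molecules at ωB97M-V/def2-TZVP//B3LYP-D3(BJ)/def2-SVP in the gas phase for the chloro member, 15.1 kcal/mol, is lower than that for the cyano member, 17.6 kcal/mol. The blind forecast of 3.0 kcal/mol for the gap by which the chloro member would lie below the other, both barriers taken in electronic energy above the separated molecules at ωB97M-V/def2-TZVP//B3LYP-D3(BJ)/def2-SVP in the gas phase, came out 0.5 kcal/mol too large, which counts as a hit. Stated from one member to the other, the barrier in electronic energy above the separated molecules at ωB97M-V/def2-TZVP//B3LYP-D3(BJ)/def2-SVP in the gas phase of the cyano member lies 2.5 kcal/mol above that of the chloro member.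

What has to be known next is how each transition state looks, beginning with the bond at the varied carbon. In the optimised structure, C7-C5 at the transition state of the cyano member, 2.46 Å, is longer than C1-C2, 2.04 Å. With chlorine in place, C1-C2 at the transition state of the chloro member, 2.06 Å, is shorter than C7-C5, 2.45 Å. How far along are these bonds? Here the bond orders are of Wiberg's kind, in the IAO basis, at B3LYP-D3(BJ)/def2-SVP. By that measure, at the transition state of the cyano member, C7-C5 is less advanced than C1-C2, and at the transition state of the chloro member, C1-C2 is further along than C7-C5. Set side by side, the two members are about the same in the C7-C5 distance, the C1-C2 distance, the mean share of their change in bond order that the two forming bonds have made and the synchronicity, all at the transition state. As to position on the path, the transition state is early in both members.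

Where does each step end? The calculation finds that the reaction energy in electronic energy between the separate, relaxed molecules of the two sides at ωB97M-V/def2-TZVP//B3LYP-D3(BJ)/def2-SVP in the gas phase for the cyano member, -26.3 kcal/mol, is higher than that for the chloro member, -31.3 kcal/mol. And what remains at the level of the geometries themselves? There, the barrier in electronic energy above the separated molecules at B3LYP-D3(BJ)/def2-SVP in the gas phase for the chloro member, 9.0 kcal/mol, is lower than that for the cyano member, 11.9 kcal/mol.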